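Two bonds are at stake in `C[C:4]([CH3:5])=[C:3](C)[C:2](c1cc(F)cc(F)c1)=[O:1]>>C[C:4](=[CH2:5])/[C:3](C)=[C:2](/c1cc(F)cc(F)c1)[OH:1]`: H5-O1 forms and H5-C5 breaks. H5 starts on C5, the methyl carbon attached to C4, and ends on O1, the carbonyl oxygen attached to C2. The atoms between these two ends are C4, C3 and C2. In the drawn structures, C4-C3 drops to a single bond, C5-C4 rises to a double bond, C3-C2 rises to a double bond and C2-O1 drops to a single bond. The aryl ring with its two fluorine atoms stands on C2 at both ends of the step.

As drawn, from left to right, this step is a [1,5] sigmatropic shift of hydrogen from a methyl group, cis to the carbonyl group, to the oxygen of an enone or enal, giving a dienol.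

The saddle point and the minima on both sides were optimised at B3LYP-D3(BJ)/def2-SVP in gas phase, and each further level is a single point on those geometries. How high is the barrier at the level of the geometries, and how large is the reaction energy? What does each further level give for these two quantities, and what is its shift in the barrier?

The level is B3LYP-D3(BJ)/def2-SVP in the gas phase, the energies are given in electronic energy and a barrier is counted from the reactant at its lowest located minimum, unless something else is named. For the passage of H5 from C5 to O1, the calculation gives a barrier of 28.1 kcal/mol in electronic energy above the reactant at its lowest located minimum at B3LYP-D3(BJ)/def2-SVP in the gas phase. The step as drawn comes with a reaction energy of 10.9 kcal/mol in electronic energy between the reactant and the product, each at its lowest located minimum at B3LYP-D3(BJ)/def2-SVP in the gas phase.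

The next two levels share their functional and differ in basis set. The first of this pair yields a barrier of 34.2 kcal/mol in electronic energy above the reactant at its lowest located minimum at M06-2X/6-31G(d)//B3LYP-D3(BJ)/def2-SVP in the gas phase. For the step as a whole, this single point has a reaction energy of 13.2 kcal/mol in electronic energy between the reactant and the product, each at its lowest located minimum at M06-2X/6-31G(d)//B3LYP-D3(BJ)/def2-SVP in the gas phase. Set against B3LYP-D3(BJ)/def2-SVP, M06-2X/6-31G(d)//B3LYP-D3(BJ)/def2-SVP raises the barrier, counted from the reactant at its lowest located minimum, by 6.1 kcal/mol; both barriers are in electronic energy in the gas phase. The second of the pair returns a barrier of 32.3 kcal/mol in electronic energy above the reactant at its lowest located minimum at M06-2X/6-311+G(d,p)//B3LYP-D3(BJ)/def2-SVP in the gas phase. Its figure for the whole step is a reaction energy of 9.2 kcal/mol in electronic energy between the reactant and the product, each at its lowest located minimum at M06-2X/6-311+G(d,p)//B3LYP-D3(BJ)/def2-SVP in the gas phase. Set against B3LYP-D3(BJ)/def2-SVP, M06-2X/6-311+G(d,p)//B3LYP-D3(BJ)/def2-SVP raises the barrier, counted from the reactant at its lowest located minimum, by 4.2 kcal/mol; both barriers are in electronic energy in the gas phase.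

A final pair shares another functional, again with two basis sets. The first of this pair yields a barrier of 32.3 kcal/mol in electronic energy above the reactant at its lowest located minimum at ωB97X-D/6-311+G(d,p)//B3LYP-D3(BJ)/def2-SVP in the gas phase. Its single point for the whole step has a reaction energy of 11.7 kcal/mol in electronic energy between the reactant and the product, each at its lowest located minimum at ωB97X-D/6-311+G(d,p)//B3LYP-D3(BJ)/def2-SVP in the gas phase. Set against B3LYP-D3(BJ)/def2-SVP, ωB97X-D/6-311+G(d,p)//B3LYP-D3(BJ)/def2-SVP raises the barrier, counted from the reactant at its lowest located minimum, by 4.2 kcal/mol; both barriers are in electronic energy in the gas phase. The last level returns a barrier of 32.1 kcal/mol in electronic energy above the reactant at its lowest located minimum at ωB97X-D/def2-TZVP//B3LYP-D3(BJ)/def2-SVP in the gas phase. For the whole step, it has a reaction energy of 11.6 kcal/mol in electronic energy between the reactant and the product, each at its lowest located minimum at ωB97X-D/def2-TZVP//B3LYP-D3(BJ)/def2-SVP in the gas phase. Set against B3LYP-D3(BJ)/def2-SVP, ωB97X-D/def2-TZVP//B3LYP-D3(BJ)/def2-SVP raises the barrier, counted from the reactant at its lowest located minimum, by 4.0 kcal/mol; both barriers are in electronic energy in the gas phase.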